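`[CH:2]#[N+:5][NH-:9].C/[CH:1]=[CH:4]/C=O`

Start with the bonds, class. Two bonds are new in the product: C2-C1 forms and N9-C4 forms. Nothing breaks outright. You have two molecules, `[CH:2]#[N+:5][NH-:9]` and `C/[CH:1]=[CH:4]/C=O`, and they end as one, `C[C@H:1]1[CH:2]=[N:5][NH:9][C@@H:4]1C=O`. Read the drawings with me. In the three-atom partner C2 is drawn with a triple bond to N5, and N5 carries the formal positive charge while N9 carries the negative one. In the product C2-N5 is drawn as a double bond. In the other partner C1 holds the methyl group and C4 holds the aldehyde group. C1-C4 drops to a single bond. What closes, then? C2 joins C1, N9 joins C4, and the product as drawn holds a ring of five atoms, namely C1, C2, N5, N9 and C4.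

And at the saddle point? There the reacting atoms form a ring of five atoms, and the aldehyde's carbonyl group is s-cis to the reacting C1-C4 double bond. The saddle point and the minima on both sides of it were optimised once only; every other level named below is a single point on those structures.

Now you can put the questions. How high is the barrier for this step? What does each of the other levels make of it? And how much energy separates the two sides?

One convention, so that you read each number correctly: the level is B3LYP-D3(BJ)/def2-SVP in the gas phase and the energies are given in electronic energy, unless something else is named; a barrier is counted from the separated molecules.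

Take the barriers one level after another. The geometry's own level yields a 1.3 kcal/mol barrier in electronic energy above the separated molecules at B3LYP-D3(BJ)/def2-SVP in the gas phase. With the other basis set you find a 4.4 kcal/mol barrier in electronic energy above the separated molecules at B3LYP-D3(BJ)/def2-TZVP//B3LYP-D3(BJ)/def2-SVP in the gas phase. Next in line comes a 0.6 kcal/mol barrier in electronic energy above the separated molecules at PBE0-D3(BJ)/def2-SVP//B3LYP-D3(BJ)/def2-SVP in the gas phase. Then you meet a 5.5 kcal/mol barrier in electronic energy above the separated molecules at ωB97M-V/def2-TZVP//B3LYP-D3(BJ)/def2-SVP in the gas phase. The remaining level returns a 7.2 kcal/mol barrier in electronic energy above the separated molecules at ωB97X-D/def2-TZVP//B3LYP-D3(BJ)/def2-SVP in the gas phase.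

What about the two sides of the reaction? Keep the same order of levels. For the geometry's own level the computed value is a reaction energy of -57.2 kcal/mol in electronic energy between the separate, relaxed molecules of the two sides at B3LYP-D3(BJ)/def2-SVP in the gas phase. After it stands a reaction energy of -50.9 kcal/mol in electronic energy between the separate, relaxed molecules of the two sides at B3LYP-D3(BJ)/def2-TZVP//B3LYP-D3(BJ)/def2-SVP in the gas phase. The third entry is a reaction energy of -66.5 kcal/mol in electronic energy between the separate, relaxed molecules of the two sides at PBE0-D3(BJ)/def2-SVP//B3LYP-D3(BJ)/def2-SVP in the gas phase. The fourth is a reaction energy of -63.4 kcal/mol in electronic energy between the separate, relaxed molecules of the two sides at ωB97M-V/def2-TZVP//B3LYP-D3(BJ)/def2-SVP in the gas phase. The fifth is a reaction energy of -60.3 kcal/mol in electronic energy between the separate, relaxed molecules of the two sides at ωB97X-D/def2-TZVP//B3LYP-D3(BJ)/def2-SVP in the gas phase.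

Which way does each level shift the barrier against the geometry's own level, and by how much? Go through them in the order you already know. In electronic energy in the gas phase, the change from B3LYP-D3(BJ)/def2-SVP to B3LYP-D3(BJ)/def2-TZVP//B3LYP-D3(BJ)/def2-SVP raises the barrier, counted from the separated molecules, by 3.1 kcal/mol. In electronic energy in the gas phase, the change from B3LYP-D3(BJ)/def2-SVP to PBE0-D3(BJ)/def2-SVP//B3LYP-D3(BJ)/def2-SVP moves the barrier, counted from the separated molecules, by 0.7 kcal/mol, which counts as about the same. In electronic energy in the gas phase, the change from B3LYP-D3(BJ)/def2-SVP to ωB97M-V/def2-TZVP//B3LYP-D3(BJ)/def2-SVP raises the barrier, counted from the separated molecules, by 4.2 kcal/mol. In electronic energy in the gas phase, the change from B3LYP-D3(BJ)/def2-SVP to ωB97X-D/def2-TZVP//B3LYP-D3(BJ)/def2-SVP raises the barrier, counted from the separated molecules, by 5.9 kcal/mol.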